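Student: What happens in `C/[N:3]=[CH:6]/[CH:4]=[CH:5]\[O:7][C:1](=O)c1cccc([N+](=O)[O-])c1>>C[N:3](/[CH:6]=[CH:4]\[CH:5]=[O:7])[C:1](=O)c1cccc([N+](=O)[O-])c1`, and how high is its barrier?

Tutor: Let us begin with what sits on the reacting atoms as drawn. N3 carries a methyl group and is joined to C6 by a double bond, so that end of the molecule is an imine. C6 bears one hydrogen and is joined to C4 by a single bond. C4 and C5 each bear one hydrogen, and a double bond joins them. The double bond at C4-C5 is drawn cis, with C6 and O7 on one side. O7 stands on C5 and links it to C1. C1 is the carbonyl carbon of an ester, and it also carries a benzene ring with a nitro group in the meta position. Read along the chain, the atoms run N3, C6, C4, C5, O7, and the acyl group hangs on the oxygen end.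

Now look at the other side of the arrow. C1 stands on N3, so the ester has become an amide, and the methyl group is still on N3. O7 is now the oxygen of an aldehyde at C5. The acyl group has passed from one end of the chain to the other. One bond forms and one breaks: N3-C1 is the new bond, and O7-C1 breaks. Inside the chain, C6-C4 rises to a double bond and C5-O7 rises to a double bond. N3-C6 drops to a single bond, and C4-C5 drops to a single bond. Six bonds change in the same step.

How high is the barrier to this shift? Energies are electronic, at B3LYP-D3(BJ)/def2-SVP; the barrier is counted from the minimum at the reactant end of the path; each number in a solvent rests on single points at the gas-phase geometries and is set against the gas phase; 0.5 kcal/mol or less counts as about the same. For the passage of C1 from O7 to N3, the calculation finds a barrier of 7.5 kcal/mol in the gas phase. Acetonitrile lowers the barrier by 2.7 kcal/mol in the conductor-like model and lowers it by 2.4 kcal/mol in SMD. Toluene lowers the barrier by 1.4 kcal/mol in the conductor-like model and lowers it by 1.2 kcal/mol in SMD. Of the two solvents in the conductor-like model, acetonitrile gives the lower barrier, by 1.3 kcal/mol. By charge is meant the IAO charge. The labelled atoms are the acyl carbon C1, the nitrogen N3, the oxygen O7 and the chain carbons C6, C4 and C5 as drawn; at them N3-C1 forms, O7-C1 breaks, C6-C4 and C5-O7 rise to double bonds, and N3-C6 and C4-C5 drop to single bonds. The labelled atoms bear about as much charge, whatever its sign, at the transition state as at the reactant end of the path. Take 100 steps computed alike whose labelled atoms bear about as much charge, signs aside, at the transition state: acetonitrile in the conductor-like model lowers the barrier in 46 of them, leaves it about the same in 36 and raises it in 18; this step is among the 46 with the lower barrier; in SMD acetonitrile lowers this step's barrier.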